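`C[C:1](N)([CH:7]=[C:5]=N)[CH:8](C)N`

Four carbon atoms make up the ring in which everything changes: C1, C7, C5 and C8. Before any number is worth asking for, what do the drawn structures say? The reactant is `C[C:1](N)([CH:7]=[C:5]=N)[CH:8](C)N`. C1 is a carbon with four single bonds: to a methyl group, to an amino group, to C7 and to C8. C7 is doubly bonded to C5, and C5 is doubly bonded to a terminal nitrogen, so two double bonds meet at C5. C8 carries a methyl group and an amino group of its own.

The product is `[H]/N=[C:5](\[CH:7]=[C:1](\C)N)[CH:8](C)N`. Here C8, with its methyl and amino groups, sits on C5. Two changes of connection are needed: C8-C1 breaks and C8-C5 forms. The drawing also shows that C5-C7 drops to a single bond and that C1-C7 rises to a double bond. C8 is thus handed from one terminus of a three-carbon chain to the other, and C7 closes the ring between them.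

What has to be known about the saddle point? To begin, the distances from C8 to its two partners. The calculation gives a clear reply: C8-C5 at the transition state, 2.18 Å, is shorter than C8-C1, 2.53 Å.

Distances alone do not say how much bonding is left or gained. What is meant by a bond order here must be fixed beforehand: the charges are IAO charges and the bond orders are of Wiberg's kind, in the IAO basis, at B3LYP-D3(BJ)/def2-SVP on the data set's geometries. With that settled, which of the two bonds to C8 has changed by the greater share? At the transition state, C8-C5 is less advanced than C8-C1. In shares of the change, C8-C1 has made 78% of its change in bond order at the transition state, and C8-C5 has made 44% of its change in bond order. The calculation gives a bond order of 0.20 for C8-C1 and a bond order of 0.43 for C8-C5.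

What of the two bonds that merely change order? The calculation gives a bond order of 1.54 for C5-C7 and a bond order of 1.13 for C1-C7.

Does the saddle point look like the reactant or like the product? By the calculated bond orders, this is a late transition state.

With C8 held weakly on both sides, where does the charge sit? The calculation finds C8 with a charge of -0.14 e at the transition state, beside C1 with a charge of 0.25 e and C5 with a charge of 0.18 e.

Only now is it fair to ask for energies, and a sceptic asks how they are counted: barriers are counted from the reactant as the data set optimised it on its own; unless something else is named they are given in electronic energy, in the gas phase, at B3LYP-D3/TZVP. The RGD1 data set reports no path followed from this saddle point at a DFT level; it assigned the saddle point to this reaction with a trained classifier; the energies, at B3LYP-D3/TZVP, are the set's own, and the bond orders and charges are ours, at B3LYP-D3(BJ)/def2-SVP on the set's geometries. The data set lists this step in the opposite direction: the side told here as the reactant is the one that it lists as the product, and the barrier told here is counted from the data set's own energies of the saddle point and of that side.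

How high is the climb? The calculation gives a barrier of 64.6 kcal/mol in electronic energy at B3LYP-D3/TZVP in the gas phase (above the reactant as the data set optimised it on its own). How do the two sides compare? The calculation gives a reaction energy of -26.0 kcal/mol in electronic energy at B3LYP-D3/TZVP in the gas phase (between the molecules of the two sides, each as the data set optimised it on its own). And the way back? For the reverse reaction the calculation gives a 90.6 kcal/mol reverse barrier in electronic energy at B3LYP-D3/TZVP in the gas phase (above the product as the data set optimised it on its own).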